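Notes to self on one change, starting from the drawn structures. The dipole partner is `C/[CH:7]=[N+:6](/C)[O-:5]`: C7 carries a methyl group and a hydrogen, N6 carries a methyl group, and O5 is the terminal oxygen. The alkene of the first member is `C[C:4](C1OCCO1)=[CH2:3]`. Its C3 is a bare methylene end, and its C4 carries a methyl group and the 1,3-dioxolan-2-yl ring, attached through the carbon between the two ring oxygens. The second member uses `CCC[C:4](C)=[CH2:3]`, the same alkene with a propyl chain on C4 in place of the ring. The group that varies therefore sits directly on an atom that gains a bond.

The reaction as drawn is `C/[CH:7]=[N+:6](/C)[O-:5].C[C:4](C1OCCO1)=[CH2:3]>>C[C@@H:7]1[N:6](C)[O:5][CH2:3][C@:4]1(C)C1OCCO1`. Two bonds form, C7-C4 and O5-C3, in both members, and the new ring holds five atoms: C7, N6, O5, C3 and C4. Both transition states are endo, with methyl as the reference group.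

From the structures one would expect the propyl chain to do nothing much for the alkene electronically. The forecaster reasoned that the two oxygens on the ring's attachment carbon would pull electron density through the bonds. That pull should make the double bond a somewhat better acceptor toward the nitrone and should lower the barrier. The forecaster judged that the compact ring would add a small cost in room at C4. The forecaster concluded that the electronic help would outweigh that cost. It expected the 1,3-dioxolan-2-yl member to have the lower barrier, and it guessed a figure for the gap as well.

What follows is electronic energy at ωB97M-V/def2-TZVP on geometries from B3LYP-D3(BJ)/def2-SVP in the gas phase, with each barrier counted from the separated molecules, wherever nothing else is named. On the direction of the effect, the blind forecast that the 1,3-dioxolan-2-yl member would have the lower barrier holds: the barrier in electronic energy above the separated molecules at ωB97M-V/def2-TZVP//B3LYP-D3(BJ)/def2-SVP in the gas phase for the propyl member, 22.2 kcal/mol, is higher than that for the 1,3-dioxolan-2-yl member, 18.0 kcal/mol. The blind forecast of 1.0 kcal/mol for the gap by which the 1,3-dioxolan-2-yl member would lie below the other, both barriers taken in electronic energy above the separated molecules at ωB97M-V/def2-TZVP//B3LYP-D3(BJ)/def2-SVP in the gas phase, came out 3.2 kcal/mol too small. Member to member, the barrier in electronic energy above the separated molecules at ωB97M-V/def2-TZVP//B3LYP-D3(BJ)/def2-SVP in the gas phase of the propyl member lies 4.2 kcal/mol above that of the 1,3-dioxolan-2-yl member.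

Now the transition states. The bond to ask about is C7-C4, which forms on the atom holding the group, and then O5-C3 at the methylene end. Bond orders are Wiberg bond orders in the IAO basis, at B3LYP-D3(BJ)/def2-SVP. The two members are about the same in the C7-C4 distance, the O5-C3 distance, the share of its change in bond order that C7-C4 has made and the share of its change in bond order that O5-C3 has made, all at the transition state. O5-C3 and C7-C4 are about equally far along at the transition state of the 1,3-dioxolan-2-yl member. The transition state is central in both members.

Where does the step end? The products are `C[C@@H]1N(C)OC[C@]1(C)C1OCCO1` and `CCC[C@@]1(C)CON(C)[C@H]1C`. The reaction energy in electronic energy between the separate, relaxed molecules of the two sides at ωB97M-V/def2-TZVP//B3LYP-D3(BJ)/def2-SVP in the gas phase for the 1,3-dioxolan-2-yl member, -30.0 kcal/mol, is lower than that for the propyl member, -27.7 kcal/mol.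

Going back to the functional of the geometries, the barrier in electronic energy above the separated molecules at B3LYP-D3(BJ)/def2-SVP in the gas phase for the propyl member, 16.2 kcal/mol, is higher than that for the 1,3-dioxolan-2-yl member, 11.6 kcal/mol.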